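Which groups sit on the atoms that must react, and what can be said before any energy is known? In `CC(C)(C)OC(=O)[CH:7]=[N+:8]=[N-:2].c1coc([C:4]#[CH:5])n1>>CC(C)(C)OC(=O)[C@H:7]1[N:8]=[N:2][CH:5]=[C:4]1c1ncco1`, the diazo carbon C7 carries one hydrogen and the ester group with its tert-butyl end, and N2 is the terminal nitrogen. The alkyne carbon C4 carries the oxazole ring, while C5 is the terminal alkyne carbon with its hydrogen. As drawn, from left to right, this step is a 1,3-dipolar cycloaddition of a diazo compound to an alkyne. Read off the drawing, C7-C4 and N2-C5 form, and a ring of five atoms closes from C7, N8, N2, C5 and C4. C7-N8 drops to a single bond, and C4-C5 drops from a triple to a double bond.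

What should such a drawing promise before any calculation? The forecaster reasoned that the ester group would pull electron density from C7 and slow the addition. It reasoned that the pairing drawn here, C7 with C4, would be the less favoured one. From these points one would expect a somewhat raised barrier. The forecaster reasoned that two new sigma bonds would be made at the expense of one alkyne pi bond and the delocalised pi system of the dipole. It expected the product ring to miss the extra stabilisation of a fully conjugated pyrazole, but the step should still run clearly downhill.

A sceptic now needs numbers and needs to know what kind they are. Unless the sentence names something else, read every energy as electronic energy at ωB97M-V/def2-TZVP on geometries from B3LYP-D3(BJ)/def2-SVP in the gas phase and every barrier as measured from the separated molecules. How high is the saddle point on that count? The calculation arrives at a barrier that comes to 16.1 kcal/mol in electronic energy above the separated molecules at ωB97M-V/def2-TZVP//B3LYP-D3(BJ)/def2-SVP in the gas phase. The blind forecast of 19.0 kcal/mol for the barrier in electronic energy above the separated molecules at ωB97M-V/def2-TZVP//B3LYP-D3(BJ)/def2-SVP in the gas phase turned out 2.9 kcal/mol too high.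

Where else can the count begin? The two partners form a complex at the reactant end of the path, and from it comes a barrier that comes to 22.3 kcal/mol in electronic energy above the complex of the two partners at ωB97M-V/def2-TZVP//B3LYP-D3(BJ)/def2-SVP in the gas phase. The gap between those two zeros deserves a number of its own. Counted from the complex of the two partners the barrier in electronic energy at B3LYP-D3(BJ)/def2-SVP in the gas phase is 8.7 kcal/mol higher than counted from the separated molecules. The depth of the complex is no sharp number here: in a double-zeta basis close partners borrow each other's basis functions, and that lowers both the complex and the transition state by a few kcal/mol against the separated molecules.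

What happens to one and the same saddle point when only the method for the energy changes? With the structures held fixed, one set of structures, the saddle point and the minima on both sides as optimised at B3LYP-D3(BJ)/def2-SVP, gives a barrier in electronic energy above the separated molecules in the gas phase of 11.8 kcal/mol at B3LYP-D3(BJ)/def2-SVP, 20.2 kcal/mol at B3LYP/6-31G(d), 14.5 kcal/mol at PBE0-D3(BJ)/def2-TZVP, 17.1 kcal/mol at ωB97X-D/6-311+G(d,p) and 16.1 kcal/mol at ωB97M-V/def2-TZVP. Now the step from the geometry's own level to each of the others, one at a time. Going from B3LYP-D3(BJ)/def2-SVP to B3LYP/6-31G(d)//B3LYP-D3(BJ)/def2-SVP, in electronic energy in the gas phase, raises the barrier, counted from the separated molecules, by 8.4 kcal/mol. Then, going from B3LYP-D3(BJ)/def2-SVP to PBE0-D3(BJ)/def2-TZVP//B3LYP-D3(BJ)/def2-SVP, in electronic energy in the gas phase, raises the barrier, counted from the separated molecules, by 2.7 kcal/mol. In the same way, going from B3LYP-D3(BJ)/def2-SVP to ωB97X-D/6-311+G(d,p)//B3LYP-D3(BJ)/def2-SVP, in electronic energy in the gas phase, raises the barrier, counted from the separated molecules, by 5.3 kcal/mol.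

Last comes the surrounding medium, with two models for each of two solvents. At B3LYP-D3(BJ)/def2-SVP, in electronic energy, a conductor-like polarizable continuum model of acetonitrile in place of the gas phase raises the barrier, counted from the separated molecules, by 2.1 kcal/mol, and at B3LYP-D3(BJ)/def2-SVP, in electronic energy, the SMD (solvation model based on density) continuum model of acetonitrile in place of the gas phase raises the barrier, counted from the separated molecules, by 1.1 kcal/mol. At B3LYP-D3(BJ)/def2-SVP, in electronic energy, a conductor-like polarizable continuum model of toluene in place of the gas phase raises the barrier, counted from the separated molecules, by 1.1 kcal/mol, and at B3LYP-D3(BJ)/def2-SVP, in electronic energy, the SMD (solvation model based on density) continuum model of toluene in place of the gas phase moves the barrier, counted from the separated molecules, by 0.8 kcal/mol: the two values count as about the same.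

Where does the step lead? The path closes with a reaction energy of -46.6 kcal/mol in electronic energy between the minima at the two ends of the path at ωB97M-V/def2-TZVP//B3LYP-D3(BJ)/def2-SVP in the gas phase. The same two minima carry a reaction energy of -42.6 kcal/mol in electronic energy between the minima at the two ends of the path at B3LYP-D3(BJ)/def2-SVP in the gas phase. The separate molecules show a reaction energy of -53.2 kcal/mol in electronic energy between the separate, relaxed molecules of the two sides at ωB97M-V/def2-TZVP//B3LYP-D3(BJ)/def2-SVP in the gas phase. The blind forecast of -37.0 kcal/mol for the reaction energy in electronic energy between the separate, relaxed molecules of the two sides at ωB97M-V/def2-TZVP//B3LYP-D3(BJ)/def2-SVP in the gas phase turned out 16.2 kcal/mol too high.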